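`F[C:4]([CH:3]=[CH2:9])=[CH2:5].O=[N+]([O-])[CH:1]=[CH2:2]`

Read as drawn, every member of this series pairs the same alkene, `[CH2:2]=[CH:1][N+](=O)[O-]`, with a butadiene that carries one group on an inner carbon. In the alkene the nitro group sits on C1, and C2 is an unsubstituted methylene end. In the diene the varied group sits on C4, which is bonded to the methylene end C5 on one side and to C3 on the other; C3 in turn is bonded to the second methylene end, C9. The fluoro member may stand for the whole set: `F[C:4]([CH:3]=[CH2:9])=[CH2:5].O=[N+]([O-])[CH:1]=[CH2:2]>>O=[N+]([O-])[C@@H:1]1[CH2:9][CH:3]=[C:4](F)[CH2:5][CH2:2]1`.

Two bonds form, C9-C1 and C5-C2, and the reacting atoms make a ring of six atoms at the transition state. In the drawn product C9-C3, C4-C5 and C1-C2 each drops to a single bond, while C3-C4 rises to a double bond. The product is a cyclohexene in which the varied group stays on the ring double bond and the nitro group stands on the ring carbon across from it.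

What differs from member to member is only the group on C4. That position is directly attached to C5, one of the four carbons that take up a new bond, and is two bonds away from C9. By the atom bonded to C4 the members fall into groups. Halogen is attached in `C=CC(=C)F` and `C=CC(=C)Cl`. Carbon is attached in `C=CC(=C)C`, `C=CC(=C)C(C)(C)C`, `C=CC(=C)C#N` and `C=CC(=C)C(F)(F)F`, and silicon in `C=CC(=C)[Si](C)(C)C`. The tert-butyl and trimethylsilyl groups share the same drawn branching, three methyl groups around one central atom.

How high is the barrier in each case, and how wide is the spread? On conventions, what follows is electronic energy at ωB97M-V/def2-TZVP on geometries from B3LYP-D3(BJ)/def2-SVP in the gas phase wherever nothing else is named, with each barrier counted from the separated molecules. Taking neighbours in turn, the barrier in electronic energy above the separated molecules at ωB97M-V/def2-TZVP//B3LYP-D3(BJ)/def2-SVP in the gas phase for the fluoro member, 16.2 kcal/mol, is higher than that for the methyl member, 14.5 kcal/mol. Replacing the methyl group by the silyl group gives the next pair: the barrier in electronic energy above the separated molecules at ωB97M-V/def2-TZVP//B3LYP-D3(BJ)/def2-SVP in the gas phase for the methyl member, 14.5 kcal/mol, is higher than that for the trimethylsilyl member, 11.6 kcal/mol. For the two groups of like branching, the barrier in electronic energy above the separated molecules at ωB97M-V/def2-TZVP//B3LYP-D3(BJ)/def2-SVP in the gas phase for the trimethylsilyl member, 11.6 kcal/mol, and that for the tert-butyl member, 12.3 kcal/mol, are about the same. The step from an alkyl to a cyano group is a step between two carbon-attached groups, and here the barrier in electronic energy above the separated molecules at ωB97M-V/def2-TZVP//B3LYP-D3(BJ)/def2-SVP in the gas phase for the tert-butyl member, 12.3 kcal/mol, is lower than that for the cyano member, 16.1 kcal/mol. Continuing to the second halogen, the barrier in electronic energy above the separated molecules at ωB97M-V/def2-TZVP//B3LYP-D3(BJ)/def2-SVP in the gas phase for the cyano member, 16.1 kcal/mol, and that for the chloro member, 15.5 kcal/mol, are about the same. For the final pair, the barrier in electronic energy above the separated molecules at ωB97M-V/def2-TZVP//B3LYP-D3(BJ)/def2-SVP in the gas phase for the chloro member, 15.5 kcal/mol, and that for the trifluoromethyl member, 14.7 kcal/mol, are about the same. Across the seven members the computed values span a range of 4.6 kcal/mol between the lowest and the highest value of the barrier in electronic energy above the separated molecules at ωB97M-V/def2-TZVP//B3LYP-D3(BJ)/def2-SVP in the gas phase in the series.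

Which of the two new bonds has come further at the saddle point, and does the group on C4 alter that? Regarding terms, by bond order is meant the Wiberg bond order in the IAO basis, by charge the IAO charge, at B3LYP-D3(BJ)/def2-SVP. In the calculation, the transition state is early in all seven members. For the fluoro member the optimised structure has 2.48 Å for C9-C1 and 2.11 Å for C5-C2 at the transition state of the fluoro member, and C5-C2 is further along than C9-C1 at the transition state of the fluoro member. The tert-butyl member offers a second case: C9-C1 at the transition state of the tert-butyl member, 2.44 Å, is longer than C5-C2, 2.12 Å. In the trifluoromethyl member the saddle point shows 2.45 Å for C9-C1 and 2.14 Å for C5-C2 at the transition state of the trifluoromethyl member, and at the transition state of the trifluoromethyl member, C5-C2 is further along than C9-C1.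

C5 is the reacting carbon next to the varied group. Does the charge on C5 at the transition state go along with the barrier?

Among the seven members, in five of the seven pairs that differ in both, the lower barrier in electronic energy above the separated molecules at ωB97M-V/def2-TZVP//B3LYP-D3(BJ)/def2-SVP in the gas phase goes with the less negative charge on C5 at the transition state, in the other two with the more negative: the two do not go one way together; in seven further pairs the barrier differs though that charge does not.

Now the reaction energies. The computed values include a reaction energy for the fluoro member of -50.8 kcal/mol in electronic energy between the separate, relaxed molecules of the two sides at ωB97M-V/def2-TZVP//B3LYP-D3(BJ)/def2-SVP in the gas phase. Next to it stands a reaction energy for the methyl member of -51.3 kcal/mol in electronic energy between the separate, relaxed molecules of the two sides at ωB97M-V/def2-TZVP//B3LYP-D3(BJ)/def2-SVP in the gas phase. For the silicon-attached group one finds a reaction energy for the trimethylsilyl member of -52.4 kcal/mol in electronic energy between the separate, relaxed molecules of the two sides at ωB97M-V/def2-TZVP//B3LYP-D3(BJ)/def2-SVP in the gas phase. Its carbon counterpart comes with a reaction energy for the tert-butyl member of -53.5 kcal/mol in electronic energy between the separate, relaxed molecules of the two sides at ωB97M-V/def2-TZVP//B3LYP-D3(BJ)/def2-SVP in the gas phase. The cyano case has a reaction energy for the cyano member of -51.5 kcal/mol in electronic energy between the separate, relaxed molecules of the two sides at ωB97M-V/def2-TZVP//B3LYP-D3(BJ)/def2-SVP in the gas phase. The second halogen brings a reaction energy for the chloro member of -51.6 kcal/mol in electronic energy between the separate, relaxed molecules of the two sides at ωB97M-V/def2-TZVP//B3LYP-D3(BJ)/def2-SVP in the gas phase. The list is completed by a reaction energy for the trifluoromethyl member of -53.3 kcal/mol in electronic energy between the separate, relaxed molecules of the two sides at ωB97M-V/def2-TZVP//B3LYP-D3(BJ)/def2-SVP in the gas phase. Does the reaction energy go along with the barrier in these seven members?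

Among the seven members, in every pair that differs in both, the lower barrier in electronic energy above the separated molecules at ωB97M-V/def2-TZVP//B3LYP-D3(BJ)/def2-SVP in the gas phase goes with the lower reaction energy between the separate, relaxed molecules of the two sides; in six further pairs the barrier differs though the reaction energy does not.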